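What happens to the atoms in this step, and how much of that can I read from the drawing alone?

Start with the groups that sit on the reacting atoms, in the reaction as drawn: `[CH:7]#[N+:9][CH2-:8].C[C:5]#[C:3]c1cccc([N+](=O)[O-])c1>>C[C:5]1=[C:3](c2cccc([N+](=O)[O-])c2)[CH:7]=[N:9][CH2:8]1`. As drawn, from left to right, this step is a 1,3-dipolar cycloaddition of a nitrile ylide to an alkyne. The ylide `[CH:7]#[N+:9][CH2-:8]` is a chain of three heavy atoms, and hydrogen is its only substituent: C7 carries one hydrogen, C8 carries two, and N9 stands between them with none. As drawn, N9 bears the positive formal charge and C8 the negative one, and a triple bond joins C7 to N9. The alkyne `C[C:5]#[C:3]c1cccc([N+](=O)[O-])c1` has two different ends: C5 carries a methyl group, and C3 carries a phenyl ring with a nitro group in the meta position. C3 and C5 are the two carbons of its triple bond.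

The product `C[C:5]1=[C:3](c2cccc([N+](=O)[O-])c2)[CH:7]=[N:9][CH2:8]1` is a neutral molecule with a five-membered ring that holds one nitrogen. Two bonds are new. C7-C3 forms between the ylide carbon with one hydrogen and the alkyne carbon that bears the aryl ring. C8-C5 forms between the methylene end and the alkyne carbon that bears the methyl group. In the product, C3-C5 is a double bond inside the ring, and N9 is joined to C7 by a double bond. No pair of atoms bonded on the left is parted on the right. What is gone is one of the three links between C3 and C5, one of the three between C7 and N9, and both formal charges.

All energies are electronic energies in the gas phase; the geometries come from B3LYP-D3(BJ)/def2-SVP and stay the same at both levels; a reaction energy is the difference between the separate, relaxed molecules of the two sides. The reaction energy of this step is -89.6 kcal/mol at B3LYP-D3(BJ)/def2-SVP, -84.5 kcal/mol at B3LYP-D3(BJ)/def2-TZVP: a shift of +5.1 kcal/mol. Among the 296 steps counted for this class, the shift has a median of +5.6 kcal/mol, eight of ten from +5.1 kcal/mol to +6.4 kcal/mol; among those counted, this step lies at the lower end of that span. For a further step in this class, the estimate of the reaction energy at B3LYP-D3(BJ)/def2-TZVP is the value at B3LYP-D3(BJ)/def2-SVP plus 5.6 kcal/mol, allowing 0.8 kcal/mol, as far as that span reaches from the median; that margin is on the change of level alone. Applied to this step, the rule turns -89.6 kcal/mol into -84.0 kcal/mol (plus 5.6 kcal/mol), against -84.5 kcal/mol at B3LYP-D3(BJ)/def2-TZVP; the difference, 0.5 kcal/mol, is inside the margin. With the geometries unchanged, a better level, ωB97M-V/def2-TZVP, gives this step a reaction energy of -93.5 kcal/mol.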